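`O=[C:1]=[CH:2]Br.COC[CH:9]=[O:5]>>COC[C@H:9]1[C@H:2](Br)[C:1](=O)[O:5]1`

`O=[C:1]=[CH:2]F.COC[CH:9]=[O:5]>>COC[C@@H:9]1[C@@H:2](F)[C:1](=O)[O:5]1`

The two reactions drawn here belong to one class: read from left to right, each is a [2+2] cycloaddition of a ketene with a carbonyl compound to a beta-lactone.

The bromo member and the fluoro member start from the same aldehyde, methoxyacetaldehyde. Its carbonyl carbon C9 and carbonyl oxygen O5 are the reacting atoms, and the methoxymethyl arm on C9 stays as it is. The partner in each case is a ketene: C1 is the central carbon, double-bonded to its own oxygen and to C2, and C2 carries one hydrogen and one halogen. In both reactions two bonds form, C2-C9 and C1-O5. C2-C1 drops to a single bond, and C9-O5 drops to a single bond. The one group that changes is the halogen: bromine in the bromo member, fluorine in the fluoro member. It sits directly on C2, an atom that gains a bond. Each product is a beta-lactone, a ring of C1, C2, C9 and O5, with the carbonyl oxygen on C1, the halogen on C2 and the methoxymethyl arm on C9.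

A barrier means, for both members, the height above the separated molecules; no structure is optimised anew for the other kind of energy: geometries and harmonic frequencies are those of B3LYP-D3(BJ)/def2-SVP; two barriers that lie 1.0 kcal/mol or less apart count as too close to call; the numbers compared are barriers at B3LYP-D3(BJ)/def2-SVP in the gas phase; for the free energies every molecule counts as an ideal gas at 1 atm and 298.15 K; the free energy, unlike the electronic energy, counts that two separate molecules give up free motion to reach one saddle point. The bromo member comes to a barrier of 13.4 kcal/mol in electronic energy, the fluoro member to one of 7.4 kcal/mol: the two lie 6.0 kcal/mol apart, and the fluoro member has the lower barrier. In free energy one finds a barrier of 27.2 kcal/mol for the bromo member and of 21.0 kcal/mol for the fluoro member: the two lie 6.2 kcal/mol apart, and the fluoro member has the lower barrier. Between electronic energy and free energy the two barriers move by +13.8 kcal/mol (the bromo member) and +13.6 kcal/mol (the fluoro member); the gap between the two, counted as the fluoro member's barrier less the bromo member's, changes from -6.0 kcal/mol to -6.2 kcal/mol, by 0.2 kcal/mol. With 461 pairs of 357 reactions of this class counted, barriers move by 14.1 kcal/mol in the median, gaps by 0.3 kcal/mol, each taken without its sign; in eight of ten pairs the gap moves by 0.8 kcal/mol at most; of the 338 pairs whose gap is called in electronic energy, the order in free energy is the same in 325, the reverse in none and too close to call in 13; this pair is one of those counted. Should a further pair of this class come up, the gap in electronic energy carries over to free energy as it is, within 0.8 kcal/mol in eight cases of ten; the barriers themselves move at least twice as far: 14.1 kcal/mol in the median against 0.3 kcal/mol; these numbers are on the change of the kind of energy alone, not on how true the harmonic treatment is. With 0.2 kcal/mol, the move of this pair's gap lies within the allowance of 0.8 kcal/mol; the pair's order holds: the fluoro member has the lower barrier in electronic energy and in free energy.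

How often such an estimate holds was counted on some computed cases of the class; for further cases it may hold less often.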